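Of the bonds to be made and broken in `CC(=O)O[C:4]1=[C:1](C(F)(F)F)[C@@H:2]2CC[C@H:9]1[C:3]2=[O:5]>>CC(=O)O[C:4]1=[CH:9]CC[CH:2]=[C:1]1C(F)(F)F.[C-:3]#[O+:5]`, the drawing has none to make between atoms that were apart and two to break, C2-C3 and C9-C3, and these two breaks set C3 free with O5 as a molecule of carbon monoxide. The reactant is a ketone. Its carbonyl carbon C3, double-bonded to O5, is joined to two other atoms, C2 and C9, each a ring carbon bearing one hydrogen. Two routes lead from C2 to C9 apart from the one through C3: one runs through two methylene groups, the other through C1 and C4, which are joined by a carbon-carbon double bond. C1 stands next to C2 and bears the trifluoromethyl group. C4 stands next to C9 and bears the oxygen of an acetoxy group. In the departing molecule C3-O5 rises to a triple bond. C2-C1 and C4-C9 each rise to a double bond, and C1-C4 drops to a single bond. C2 and C9 each now bear one hydrogen and one double bond. The organic product is a six-membered carbon ring whose two double bonds are separated by one single bond.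

The numbers of 33 reactions of our own computing, each, as drawn, a cheletropic loss of carbon monoxide from a cyclic ketone to a diene, stand together on a card (a summary in numbers, counted over reactions of one class) of this reaction's class; they all start from a 7-norbornenone with groups on both carbons of the double bond; in all they have 15 to 19 non-hydrogen atoms. The setting: electronic energy, ωB97M-V/def2-TZVP//B3LYP-D3(BJ)/def2-SVP, the gas phase; a barrier is measured from the minimum at the reactant end of the path. With 38.1 kcal/mol as their median, eight of ten of the card's barriers fall between 35.6 kcal/mol and 39.3 kcal/mol. For a member left out, the estimate by the others' median lies 1.2 kcal/mol from its calculated barrier on the mean; it comes within two kcal/mol for 82% of the members. For this reaction the estimate, the median of the other members, is 38.1 kcal/mol. Computed, this reaction's barrier comes to 37.2 kcal/mol. Among the card's barriers this one lies inside the span that holds eight of ten. At 0.9 kcal/mol too high, the estimate's miss is smaller than the card's mean error of 1.2 kcal/mol. The two breaking bonds go by length on the card: the shorter of each reaction with the shorter ones, the longer with the longer; at the saddle point, for the shorter breaking bond (C2-C3 here) eight of ten of the card's reactions have 1.96 Å to 2.10 Å, the card estimates 2.05 Å, and the calculation gives 2.06 Å; for the longer breaking bond (C9-C3 here) eight of ten of the card's reactions have 2.11 Å to 2.27 Å, the card estimates 2.16 Å, and the calculation gives 2.15 Å.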